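`[H]/[N:7]=[C:1](\C)[NH2:3].CO[C:4](C)=[CH2:2]`

Six atoms make up the ring in which the bonds change: C1, N3, H3, C2, C4 and N7. Three of them, N7, C1 and N3, belong to the amidine `[H]/[N:7]=[C:1](\C)[NH2:3]`, in which C1 carries a methyl group, a double bond to N7 and a single bond to the amino nitrogen N3. H3 sits on N3. The partner is `[CH2:2]=[C:4](C)OC`, whose double bond joins the methylene carbon C2 to C4, and C4 bears a methyl and a methoxy group. In the product `[H]/[N:3]=[C:1](\C)[NH:7][C:4](C)([CH3:2])OC` two bonds are new and one is gone. C2-H3 forms, C4-N7 forms and N3-H3 breaks. As drawn, C4-C2 drops to a single bond, C1-N7 drops to a single bond, and C1-N3 rises to a double bond, so the amidine unit is kept with its two nitrogen atoms in exchanged roles. Where does H3 stand between its two partners at the saddle point, and how close has N7 come to C4?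

Bond orders (Wiberg, IAO basis) and IAO charges are ours, at B3LYP-D3(BJ)/def2-SVP on the geometries of the RGD1 data set. The saddle point and the energies are that set's own: electronic energies at B3LYP-D3/TZVP in the gas phase, each side as the set optimised it, each molecule on its own. The set assigned the saddle point to this reaction with a trained classifier, and it reports no path followed from it at a DFT level.

The optimised saddle point shows 1.30 Å for C2-H3 and 2.25 Å for C4-N7 and 1.39 Å for N3-H3 at the transition state. For the hydrogen transfer the bond orders are the measure: at the transition state, N3-H3 and C2-H3 are about equally far along. In shares of the change, N3-H3 stands at 58% of its change in bond order at the transition state, and C2-H3 stands at 54% of its change in bond order. The new bond between carbon and nitrogen has its own figure: C4-N7 stands at 29% of its change in bond order. What of the amidine skeleton itself? The calculation finds a bond order of 1.53 for C1-N7 and a bond order of 1.41 for C1-N3. Does the saddle point look like either side? Here on average the three forming and breaking bonds stand at 47% of their change in bond order, and the transition state is central. How high is the climb? The computed result is a barrier above the separate reactants that comes to 25.3 kcal/mol. The two sides compare through a reaction energy that comes to -19.5 kcal/mol. The way back meets a 44.7 kcal/mol reverse barrier above the product.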